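What comes to mind first on seeing `C[C:1](=[O:3])[N:7](C)[C:8](C)=O>>C/[C:1]([O:3][C:8](C)=O)=[N:7]\C`? The forecaster thought of an acyl shift inside one molecule, with the acetyl group on N7 moving over to the carbonyl oxygen O3 of its neighbour. Before that thought can be weighed, it is worth asking what the drawing itself fixes. N7 carries a methyl group and two acyl carbons, C1 and C8. Each of those carbons bears a methyl group and a doubly bonded oxygen. Which oxygen takes part? O3, the one on C1. C8-O3 forms and N7-C8 breaks. N7-C1 rises to a double bond and C1-O3 drops to a single bond. The product keeps the acetyl group whole, now on O3, and leaves N7 with its methyl group and its double bond to C1. Reactant and product hold the same atoms, so the step is an isomerisation. The reacting atoms form a ring of four atoms at the transition state: C1, O3, C8 and N7.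

What can be said of that ring from the structures alone? The forecaster pictured C8 bridging O3 and N7 in a tight ring. It reasoned that such a ring would be poorly aligned for the lone pair of O3 attacking C8. The forecaster expected the barrier to lie in the range of concerted acyl migrations across four centres. What about the two ends of the step? The forecaster reasoned that the reactant would be the more stable end because two carbonyl groups would share the lone pair of N7. It concluded that the step would be uphill. The forecaster inferred that the transition state would resemble the product. The new carbon-oxygen bond should be fairly short by then, and the old carbon-nitrogen bond should be well stretched. The forecaster concluded that the position would be late.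

Three things now have to be known: how high the saddle point stands, how long the two bonds are there, and how far the bonding has shifted. Energies are given in electronic energy at ωB97M-V/def2-TZVP//B3LYP-D3(BJ)/def2-SVP in the gas phase, unless something else is named, and a barrier is counted from the minimum at the reactant end of the path.

How high, then, is the climb? With the saddle point and the minima on both sides kept as optimised at B3LYP-D3(BJ)/def2-SVP, the barrier in electronic energy above the minimum at the reactant end of the path in the gas phase comes to 37.5 kcal/mol at B3LYP-D3(BJ)/def2-SVP, 38.6 kcal/mol at M06-2X/def2-TZVP and 36.3 kcal/mol at ωB97M-V/def2-TZVP. The blind forecast of 40.0 kcal/mol for the barrier in electronic energy above the minimum at the reactant end of the path at ωB97M-V/def2-TZVP//B3LYP-D3(BJ)/def2-SVP in the gas phase was 3.7 kcal/mol too high.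

What of the product end of the path? The step carries an 18.7 kcal/mol reaction energy in electronic energy between the minima at the two ends of the path at ωB97M-V/def2-TZVP//B3LYP-D3(BJ)/def2-SVP in the gas phase.

Now the geometry of the saddle point, where a sceptic wants each changing bond set against its value at an end of the path. The calculation has N7-C8 measuring 1.42 Å at the reactant end of the path and N7-C8 measuring 1.89 Å at the transition state. The forecast of 1.85 Å for N7-C8 was 0.04 Å too short, which counts as a hit. The forming bond comes out with C8-O3 measuring 1.38 Å at the product end of the path and C8-O3 measuring 1.75 Å at the transition state. The forecast of 1.90 Å for C8-O3 was 0.15 Å too long, which counts as a hit.

Lengths leave a question open: how much bonding do these atoms share at that point? Charges are IAO charges and bond orders are Wiberg bond orders in the IAO basis, at B3LYP-D3(BJ)/def2-SVP. The optimised structure has a C8-O3 bond order of 0.49 at the transition state and an N7-C8 bond order of 0.43. The two remaining bonds of the ring show an N7-C1 bond order of 1.56 and a C1-O3 bond order of 1.28.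

Has charge moved along with the acetyl group? Each atom needs its reactant value beside it. The computed charges place C8 with a charge of 0.44 e at the reactant end of the path and C8 with a charge of 0.51 e at the transition state. Then come N7 with a charge of -0.19 e at the reactant end of the path and N7 with a charge of -0.28 e at the transition state. The oxygen appears as O3 with a charge of -0.45 e at the reactant end of the path and O3 with a charge of -0.44 e at the transition state.

Does the path stop anywhere on the way? The path has a single stage, and along the path N7-C8 and C8-O3 change together.

How far have the bonds come at the saddle point? C8-O3 stands at 49% of its change in bond order at the transition state, and N7-C8 stands at 60% of its change in bond order. The two forming and breaking bonds have made 55% of their change in bond order on average. The step has a synchronicity of 0.90 at the transition state. The blind forecast that the transition state would be late does not hold: the transition state is central.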